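`C[C:2](=O)[O:7]/[CH:1]=[N:8]/c1ccc(Br)cc1`

Start with the bonds that have to be made and broken, N8-C2 and O7-C2, in this reaction: `C[C:2](=O)[O:7]/[CH:1]=[N:8]/c1ccc(Br)cc1>>C[C:2](=O)[N:8](c1ccc(Br)cc1)[CH:1]=[O:7]`. The step drawn here, read from left to right, is a Mumm rearrangement. What do you have on the left? One molecule. Take its acetyl group: the carbonyl carbon C2 carries a methyl group and a carbonyl oxygen, and its third neighbour is O7. O7 is bonded in turn to C1, a carbon with one hydrogen, and C1 is double-bonded to N8. N8 carries a phenyl ring with bromine in the para position. And on the right? Again one molecule, an isomer of the one on the left. Here N8 has three carbon neighbours: the ring carbon, the acetyl carbon C2 and C1. C1 is now the carbon of a formyl group, with O7 as its carbonyl oxygen. What changes between the two drawings? Take the acetyl carbon: N8-C2 forms and O7-C2 breaks. Now take C1: C1-O7 rises to a double bond, and C1-N8 drops to a single bond. Electronic energies in the gas phase are used throughout; only the level of the energy changes: the geometries are those of B3LYP-D3(BJ)/def2-SVP; a reaction energy is the difference between the reactant and the product, each at its lowest located minimum. At B3LYP/def2-SVP this step's reaction energy is -9.7 kcal/mol; at B3LYP-D3(BJ)/def2-SVP it is -13.1 kcal/mol; that is a shift of -3.4 kcal/mol. Among the 147 steps counted for this class, the median shift is -2.5 kcal/mol, with eight of ten between -3.3 kcal/mol and -1.1 kcal/mol; this step is among those counted and lies under that span. For a further step of this class, its reaction energy at B3LYP/def2-SVP less 2.5 kcal/mol stands for the one at B3LYP-D3(BJ)/def2-SVP, allowing 1.4 kcal/mol (how far the span above reaches from its median); the margin tells how well the one level can stand in for the other in this class, not how accurate either is. On this step: -9.7 kcal/mol less 2.5 kcal/mol gives -12.2 kcal/mol, where B3LYP-D3(BJ)/def2-SVP gives -13.1 kcal/mol; the difference, 0.9 kcal/mol, is inside the margin; since the margin is the span's longer side, a step beyond the end nearer the median can still lie inside it.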